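How far does the barrier of this step move between two kinds of calculation, and what do I allow for on the next step of its kind?

Start with the groups in the drawing, `O[C:3](O)=[O:8].C[CH:2]=[CH2:1]>>C[CH:2]1[O:8][C:3](O)(O)[CH2:1]1`: carbonic acid carries two hydroxyl groups on C3, beside its double bond to O8, and propene carries a methyl group on C2, with C1 as a methylene end. In this step a carbon-carbon bond forms, a carbon-oxygen bond forms, a carbon-carbon double bond becomes a single bond and a carbon-oxygen double bond becomes a single bond; the steps of its class, steps that start from two molecules, taken from a public data set and computed anew, all share this pattern of bonds between the same elements. The sorting looks at the changing bonds and at which of them share an atom, at nothing beyond in the molecules; the members hold up to 10 non-hydrogen atoms.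

Each partner brings one double bond to the step, and those two are the only multiple bonds drawn in the reactants. Both of them take part: C1 and C2 of the alkene pair up with C3 and O8 of the acid. C1-C3 forms between two carbons, the methylene carbon and the acid carbon. C2-O8 forms between the methyl-bearing carbon and the carbonyl oxygen. C2-C1 drops to a single bond, and C3-O8 drops to a single bond. At the saddle point the reacting atoms form a ring of four atoms: C1, C3, O8 and C2.

The product is an oxetane, `C[CH:2]1[CH2:1][C:3](O)(O)[O:8]1`, with a new four-membered ring of three carbons and one oxygen. In it C3 bears both hydroxyl groups, C2 the methyl group and C1 two hydrogens.

Barriers from the separated molecules, in electronic energy, in the gas phase, on geometries optimised at B3LYP-D3(BJ)/def2-SVP. This step's barrier is 61.9 kcal/mol at B3LYP/def2-SVP and 57.0 kcal/mol at B3LYP-D3(BJ)/def2-SVP: it moves by -4.9 kcal/mol. In its class, 193 steps computed alike, the same change comes to -5.7 kcal/mol in the median and to between -7.1 kcal/mol and -4.8 kcal/mol in eight of ten: this step lies inside that span. For a next step computed alike expect the barrier at B3LYP-D3(BJ)/def2-SVP within 1.4 kcal/mol of its barrier at B3LYP/def2-SVP plus the class's median: eight of ten or more of the counted steps lay inside. Taken as it is, this step's barrier at B3LYP/def2-SVP misses the one at B3LYP-D3(BJ)/def2-SVP by 4.9 kcal/mol; the class's median added gives a sum of 56.2 kcal/mol, 0.8 kcal/mol away: within the allowance. The 193 steps counted include this step.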